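One partner, `[CH:5]#[N+:4][O-:7]`, is a chain of three heavy atoms: C5 carries one hydrogen and is triply bonded to N4, which bears a formal positive charge, and N4 is singly bonded to O7, which bears the formal negative charge. The other partner, `CO[C:8]1=[CH:1]CCC1=O`, is a ring of five carbon atoms. Its double bond runs from C1 to C8. C1 carries a hydrogen and is joined to a methylene group of the ring. C8 carries the methoxy group and is joined to the carbonyl carbon of the ketone.

The product is `CO[C@@:8]12C(=O)CC[C@@H:1]1[CH:5]=[N:4][O:7]2`. Reading it against the two partners shows what has to happen. C5-C1 forms and O7-C8 forms, so a second ring is fused onto the carbon ring along C1 and C8. As drawn, C1-C8 drops to a single bond, and the triple bond between C5 and N4 is drawn as a double bond in the product. C8 ends up bearing two oxygen atoms, the methoxy oxygen and O7, next to the ketone.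

At the transition state the reacting atoms C5, N4, O7, C8 and C1 form a ring of five atoms. Three questions are open. Where on the path does the transition state lie? How high is it? And do the two new bonds close in one motion or in a sequence?

Two conventions are needed to read what comes next. On the bonds, bond orders are Wiberg bond orders in the IAO basis and charges are IAO charges. On the energies, what follows is electronic energy at B3LYP-D3(BJ)/def2-SVP in the gas phase wherever nothing else is named, with each barrier counted from the complex of the two partners.

Where is the top of the path, and how do the two new contacts stand there? The things to look at are the carbon-carbon distance on one side of the ring and the oxygen-carbon distance on the other. In the calculation, at 20% of the stretch of the path in which the bonds change the electronic energy at B3LYP-D3(BJ)/def2-SVP in the gas phase is 10.9 kcal/mol above the complex of the two partners, with C5-C1 at 2.17 Å (bond order 0.31), O7-C8 at 2.65 Å (0.10).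

How high is that as a barrier? The path's own summit corresponds to a barrier of 10.9 kcal/mol in electronic energy above the complex of the two partners at B3LYP-D3(BJ)/def2-SVP in the gas phase. A single-point energy on the same geometries yields a barrier of 15.5 kcal/mol in electronic energy above the complex of the two partners at ωB97M-V/def2-TZVP//B3LYP-D3(BJ)/def2-SVP in the gas phase.

What does the product end of the path look like? Here the thing to watch is again the pair of new contacts, and in particular the one at the carbon that bears the methoxy group. The computed path shows that at 98% of the stretch of the path in which the bonds change the electronic energy at B3LYP-D3(BJ)/def2-SVP in the gas phase is 30.4 kcal/mol below the complex of the two partners, with C5-C1 at 1.51 Å (bond order 0.99), O7-C8 at 1.60 Å (0.77).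

That leaves the question of sequence between the two new bonds. On this the calculation is explicit: along the path C5-C1 changes before O7-C8.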